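What sits at the reacting atoms can be read off the drawing: `C[N+:6](=[CH2:3])[N-:8]C(=O)C(F)(F)F.C[C:1]#[C:2]c1ccoc1>>C[N:6]1[CH2:3][C:1](C)=[C:2](c2ccoc2)[N:8]1C(=O)C(F)(F)F`. The step drawn here, read from left to right, is a 1,3-dipolar cycloaddition of an azomethine imine to an alkyne. The azomethine imine `[CH2:3]=[N+:6](C)[N-:8]C(=O)C(F)(F)F` contains the three-atom chain C3, N6, N8. C3 is a methylene end, doubly bonded to N6. N6 carries a methyl group and the formal positive charge. N8 carries the formal negative charge and a trifluoroacetyl group, attached through the carbonyl carbon. The alkyne `C[C:1]#[C:2]c1ccoc1` has its triple bond between C1 and C2, and neither of these carbons bears a hydrogen. C1 carries a methyl group. C2 carries a furan ring, attached through a ring carbon that has two carbon neighbours in the ring and none of oxygen. The product `C[C:1]1=[C:2](c2ccoc2)[N:8](C(=O)C(F)(F)F)[N:6](C)[CH2:3]1` is a single molecule without formal charges, built on a five-membered ring of three carbons and two nitrogens. On the product side, C3-C1 is a new bond between the methylene end and the methyl-bearing alkyne carbon. N8-C2, the second new bond, links the acylated nitrogen to the furan-bearing carbon. The double bond C3-N6 drops to a single bond, leaving C3 as a ring methylene bonded to N6 and C1. The triple bond C1-C2 becomes a double bond within the ring. As drawn, no pair of atoms bonded in the reactants is separated in the product: what is gone is one bond of the double bond and one of the triple bond. The geometries come from B3LYP-D3(BJ)/def2-SVP and stay the same at both levels; a reaction energy is the difference between the separate, relaxed molecules of the two sides; all energies are electronic energies in the gas phase. For this step the calculation gives a reaction energy of -46.4 kcal/mol at B3LYP/def2-SVP and of -57.3 kcal/mol at B3LYP-D3(BJ)/def2-SVP: the reaction energy shifts by -10.9 kcal/mol. Over 448 counted steps of this class, the same change of level shifts the reaction energy by -8.1 kcal/mol in the median, by -9.6 kcal/mol to -6.9 kcal/mol in eight of ten; this step is among those counted and lies under that span. For a further step in this class, its reaction energy at B3LYP/def2-SVP less 8.1 kcal/mol stands for the one at B3LYP-D3(BJ)/def2-SVP, usually to within 1.5 kcal/mol, that span's farthest reach from its median; what the margin covers is the shift's spread among the counted steps, not the error of either level. On this step: -46.4 kcal/mol less 8.1 kcal/mol gives -54.5 kcal/mol; the value computed at B3LYP-D3(BJ)/def2-SVP is -57.3 kcal/mol; the two values lie 2.8 kcal/mol apart, outside the margin; without the median shift the two values lie 10.9 kcal/mol apart.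

How often such an estimate holds was counted on some computed cases of the class; for further cases it may hold less often.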